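I start where the forecaster started. It saw the structures, the bonds that change, the level and the medium. It saw no number of the calculation. I keep the same sequence: structures, then forecast, then numbers.

The step as drawn is `CC(=O)[N-:7][N+:4](C)=[CH2:3].c1cc([C:8]#[CH:6])co1>>CC(=O)[N:7]1[N:4](C)[CH2:3][CH:6]=[C:8]1c1ccoc1`. The step drawn here, read from left to right, is a 1,3-dipolar cycloaddition of an azomethine imine to an alkyne. Partner A is `[CH2:3]=[N+:4](C)[N-:7]C(C)=O`, which bears C3, N4 and N7, and partner B is `[CH:6]#[C:8]c1ccoc1`, which bears C6 and C8.

I read partner A atom by atom. C3 is a methylene carbon, doubly bonded to N4. N4 bears a formal positive charge and a methyl group. N7 is bonded to N4, bears a formal negative charge and carries the acetyl group. Now partner B. C6 is the terminal alkyne carbon and still holds its hydrogen. C8 is the inner alkyne carbon, and it bears the furan ring.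

Which bonds must change? C3-C6 forms. N7-C8 forms. C3-N4 drops to a single bond. C6-C8 drops to a double bond. The product holds a new five-membered ring with both nitrogen atoms in it.

Now the forecast. The forecaster reasoned that the acetyl group on N7 would spread that atom's negative charge and temper its nucleophilicity. It concluded that C3-C6 should run ahead of N7-C8. It expected C3-C6 to be appreciably shorter than N7-C8 at the transition state, with both still beyond normal bond lengths. The forecaster judged the step strongly exothermic. It pictured a pi bond of each partner being traded for new sigma bonds. The forecaster concluded that the transition state should sit early, with long forming bonds. It pictured a stabilized dipole meeting a mildly activated terminal alkyne. The forecaster reasoned that the conjugating furan ring should lower the barrier somewhat. From that it inferred a figure for the barrier above the reactant complex.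

Now I turn to the calculation, one item at a time.

I take the carbon-carbon bond to begin. The optimised saddle point has C3-C6 at 2.15 Å at the transition state. The forecast of 2.20 Å for C3-C6 is 0.05 Å longer than the calculated value and counts as a hit. Next comes the nitrogen-carbon bond. In the same structure I find N7-C8 at 2.57 Å. The forecast of 2.48 Å for N7-C8 is 0.09 Å shorter than the calculated value and counts as a hit. Where do the two bonds end up? The calculation has C3-C6 at 1.51 Å at the product end of the path and N7-C8 at 1.42 Å.

Lengths are one measure, and I want a second. Charges are IAO charges and bond orders are Wiberg bond orders in the IAO basis, at B3LYP-D3(BJ)/def2-SVP. With that scale I look at the forming bonds again. The saddle point carries C3-C6 with a bond order of 0.34 at the transition state and N7-C8 with a bond order of 0.15. How far have they come on the way to the product? C3-C6 has covered 33% of the way to its product bond order, and N7-C8 has covered 15% of the way to its product bond order. On average the two forming bonds stand at 24% of their change in bond order. The blind forecast that the transition state would be early holds: this is an early transition state.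

I still owe the sequence. Along the path C3-C6 changes before N7-C8. The path has a single stage. The step carries a synchronicity of 0.61 at the transition state. The two bonds that start out multiple need a look as well. Here I find C3-N4 with a bond order of 1.42 at the transition state and C6-C8 with a bond order of 2.50.

Now the energies. Unless something else is named, an energy here is an electronic energy at ωB97M-V/def2-TZVP on geometries from B3LYP-D3(BJ)/def2-SVP in the gas phase and a barrier is counted from the complex of the two partners. I begin with the frontier orbitals, one partner at a time. On one side I have the HOMO of partner A at -6.0 eV at B3LYP-D3(BJ)/def2-SVP and the LUMO of partner A at -1.7 eV at B3LYP-D3(BJ)/def2-SVP. On the other I have the HOMO of partner B at -6.4 eV at B3LYP-D3(BJ)/def2-SVP and the LUMO of partner B at -0.5 eV at B3LYP-D3(BJ)/def2-SVP. Two pairings are open across the partners. The gap from the HOMO of partner B to the LUMO of partner A at B3LYP-D3(BJ)/def2-SVP, 4.7 eV, is smaller than the gap from the HOMO of partner A to the LUMO of partner B at B3LYP-D3(BJ)/def2-SVP, 5.5 eV.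

One number covers the step from end to end. The step comes to a -55.6 kcal/mol reaction energy at ωB97M-V/def2-TZVP//B3LYP-D3(BJ)/def2-SVP in the gas phase, in electronic energy, between the minima at the two ends of the path.

Last comes the height of the saddle point. One set of structures, the saddle point and the minima on both sides as optimised at B3LYP-D3(BJ)/def2-SVP, gives a barrier in electronic energy above the complex of the two partners in the gas phase of 11.5 kcal/mol at B3LYP-D3(BJ)/def2-SVP, 16.5 kcal/mol at M06-2X/def2-TZVP, 9.7 kcal/mol at PBE0-D3(BJ)/def2-SVP, 13.9 kcal/mol at ωB97X-D/def2-SVP and 15.7 kcal/mol at ωB97M-V/def2-TZVP. The blind forecast of 18.0 kcal/mol for the barrier in electronic energy above the complex of the two partners at ωB97M-V/def2-TZVP//B3LYP-D3(BJ)/def2-SVP in the gas phase lies 2.3 kcal/mol over the calculated value.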